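The bonds to be made in `[N-:1]=[N+:9]=[O:3].Brc1ccc(C[C:2]#[CH:4])cc1>>Brc1ccc(C[c:2]2[n:1][n:9][o:3][cH:4]2)cc1` are O3-C4 and N1-C2. The step drawn here, read from left to right, is a 1,3-dipolar cycloaddition of nitrous oxide to an alkyne. Nitrous oxide, `[N-:1]=[N+:9]=[O:3]`, is drawn as a chain of three atoms with N1 at one end, N9 in the middle and O3 at the other end. N9-N1 and O3-N9 are both drawn double, with a formal negative charge on N1 and a formal positive charge on N9. The alkyne, `[CH:4]#[C:2]Cc1ccc(Br)cc1`, has C4-C2 as its triple bond. C4 is the terminal carbon and bears a hydrogen, while C2 bears a methylene group that links it to a benzene ring with bromine in the para position. The oxygen end of the chain joins the terminal carbon, and the negatively charged nitrogen end joins the carbon with the methylene group. What is new in the product, `Brc1ccc(C[c:2]2[cH:4][o:3][n:9][n:1]2)cc1`, is a five-membered ring closed by O3-C4 and N1-C2, with C4 now bearing O3 and C2 now bearing N1. Barriers from the separated molecules, in electronic energy, in the gas phase, on geometries optimised at B3LYP-D3(BJ)/def2-SVP. From B3LYP/def2-SVP to B3LYP-D3(BJ)/def2-SVP this step's barrier goes from 27.5 kcal/mol to 23.6 kcal/mol: by -3.9 kcal/mol. Its class, 119 steps computed alike, has a median of -4.4 kcal/mol for that change, with eight of ten from -5.2 kcal/mol to -3.9 kcal/mol: this step lies at the upper edge of that span. What carries over to a next step computed alike is the barrier at B3LYP/def2-SVP plus the class's median, with an allowance of 0.8 kcal/mol, as an estimate of the barrier at B3LYP-D3(BJ)/def2-SVP: in eight of ten cases or more a counted step stayed within the allowance. Before anything is added, this step's two barriers stand 3.9 kcal/mol apart; counting the median in, the sum is 23.1 kcal/mol, the distance 0.5 kcal/mol: within the allowance. This step is one of the 119 steps counted.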